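What does the step `[H]/N=[CH:7]/[O:3]O.N=[CH2:8]>>[H]/N=[CH:8]\[CH:7]=N\[H].O[OH:3]` do to its atoms, and how high is its barrier? One molecule is an imine whose carbon, C7, bears one hydrogen and, through O3, a hydroperoxy group; the nitrogen on C7 bears one hydrogen. The other is methanimine: its carbon, C8, bears H8 and another hydrogen, and the nitrogen on C8 bears one hydrogen. What changes in this step is this: a carbon-carbon bond forms, a hydrogen-oxygen bond forms, a carbon-hydrogen bond breaks and a carbon-oxygen bond breaks; the class of this step holds steps that start from two molecules, taken from a public data set and computed anew, that share one pattern of such changes with it. Of a structure only the changing bonds, and which of them have an atom in common, decide on membership; 10 non-hydrogen atoms is the largest member's size. Each of the four reacting atoms stands in two of the changing bonds. At C7, C7-O3 breaks and C7-C8 forms: the hydroperoxy group is exchanged for the carbon of methanimine. At C8, C8-H8 breaks, and the former H8 is bonded to O3 on the right of the equation: O3-H8 forms. C7, C8, O3 and H8 form a ring of four atoms at the saddle point. The products are hydrogen peroxide, whose O3 now bears the former H8, and a molecule of two imine units joined by the new C7-C8 bond, in which C7 and C8 each bear one hydrogen and one imine nitrogen. The two barriers told here count from the separated molecules; in this class two molecules meet at the saddle point; all at B3LYP-D3(BJ)/def2-SVP, geometries and harmonic frequencies too, as ideal gases at 298.15 K and 1 atm each. A free energy of activation holds more than the electronic barrier: the changes in zero-point energy and thermal enthalpy, and the entropy change times minus the temperature. This step has an electronic barrier of 76.3 kcal/mol; in free energy it stands at 84.3 kcal/mol: a correction of +8.0 kcal/mol. Taken alone the entropy term amounts to +11.5 kcal/mol; joining two freely moving molecules into one unit at the saddle point trades translation and rotation for vibration. Over 71 counted steps of the class: a median correction of +8.2 kcal/mol, +6.4 kcal/mol to +9.4 kcal/mol for four in five; this step's correction lies inside that range. A margin of 1.8 kcal/mol around the electronic barrier plus 8.2 kcal/mol took in at least four in five of these steps: keep it for a further step. Here: 84.5 kcal/mol by the sum, 84.3 kcal/mol by the calculation: 0.2 kcal/mol apart, inside the margin.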